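Look at the groups on the reacting atoms in this reaction: `C/[CH:5]=[CH:4]/[CH:9]=[CH:8]/Cl.FC(F)(F)[CH:2]=[O:1]>>C[C@H:5]1[CH:4]=[CH:9][C@@H:8](Cl)[O:1][C@@H:2]1C(F)(F)F`. The step drawn here, read from left to right, is a hetero-Diels-Alder reaction of a diene with a heterodienophile.

What do you have on the left? The diene is an open chain of five carbons, with its two double bonds at C5-C4 and C9-C8, joined through the single bond C4-C9. Both double bonds are drawn trans. Which groups sit at the ends of the diene? C5 carries a methyl group and one hydrogen, and C8 carries a chlorine atom and one hydrogen. The inner atoms C4 and C9 carry one hydrogen each. The heterodienophile is an aldehyde: O1 is doubly bonded to C2, and C2 carries a trifluoromethyl group and one hydrogen.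

Which bonds change? Two bonds form. C5-C2 is a new bond from the methyl-bearing end of the diene to the aldehyde carbon, and C8-O1 is a new bond from the chlorine-bearing end to the aldehyde oxygen. What happens to the three double bonds? C5-C4 drops to a single bond, C9-C8 drops to a single bond, and C2-O1 drops to a single bond. C4-C9 rises to a double bond.

What is new in the product? It has a six-membered ring holding one oxygen, closed by C5-C2 and C8-O1, with its double bond at C4-C9. C5 bears the methyl group, C8 bears the chlorine and O1, and C2 bears the trifluoromethyl group and O1. All three are drawn as stereocentres.

The geometries come from B3LYP-D3(BJ)/def2-SVP; the barriers, electronic energies in the gas phase, count from the separated molecules. The transition state computed for this step is the exo one. The barrier of this step: 21.4 kcal/mol at B3LYP/def2-SVP; 12.8 kcal/mol at B3LYP-D3(BJ)/def2-SVP; the move, -8.6 kcal/mol. Its class, 638 steps computed alike, has a median of -7.2 kcal/mol for that change, with eight of ten from -8.9 kcal/mol to -6.0 kcal/mol: this step lies inside that span. A next step of this class computed alike: its barrier at B3LYP/def2-SVP plus the class's median, give or take 1.7 kcal/mol, is what to expect at B3LYP-D3(BJ)/def2-SVP: it held in eight of ten or more of these steps. This step's own sum, 14.2 kcal/mol, misses its barrier at B3LYP-D3(BJ)/def2-SVP by 1.4 kcal/mol: within the allowance.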